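`C1=C[CH2:8][O:7]CCC1`

Two bonds from C8 to hydrogen, C8-H8a and C8-H8b, break, and one bond, H8a-H8b, forms; both hydrogens leave the same carbon and depart joined to each other. The whole step is written `C1=C[CH2:8][O:7]CCC1>>C1=C[C-:8]=[O+:7]CCC1.[H][H]`. The reactant `C1=C[CH2:8][O:7]CCC1` is a seven-membered cyclic ether in which C8 stands between the ring oxygen O7 and a carbon of the ring's double bond. The products are `[C-:8]1=[O+:7]CCCC=C1` and `[H][H]`. In the drawn ring product C8 carries a formal negative charge and O7 a formal positive one, and O7-C8 rises to a double bond. At the saddle point C8, H8a and H8b form a three-membered ring of reacting atoms, while O7-C8 lies outside that ring.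

The saddle point and the minima on both sides of it were optimised at B3LYP-D3(BJ)/def2-SVP in the gas phase; every other level discussed below is a single point on those structures. What remains open is a matter of numbers. How high is the barrier for expelling the two hydrogens from one carbon? What does each of the other levels give for this same saddle point? What does the dispersion term contribute?

A convention is needed at this point: energies are given in electronic energy at B3LYP-D3(BJ)/def2-SVP in the gas phase, unless something else is named, and a barrier is counted from the minimum at the reactant end of the path. For the loss of H8a and H8b from C8, the barrier in electronic energy above the minimum at the reactant end of the path in the gas phase, always with the saddle point and the minima on both sides as optimised at B3LYP-D3(BJ)/def2-SVP, comes to 85.6 kcal/mol at B3LYP-D3(BJ)/def2-SVP, 85.9 kcal/mol at B3LYP/def2-SVP, 94.4 kcal/mol at M06-2X/def2-TZVP and 92.8 kcal/mol at ωB97M-V/def2-TZVP.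

The energy between the two ends of the path is a separate matter. The geometry's own level yields a reaction energy of 75.4 kcal/mol in electronic energy between the minima at the two ends of the path at B3LYP-D3(BJ)/def2-SVP in the gas phase. Leaving out the dispersion term, one obtains a reaction energy of 74.6 kcal/mol in electronic energy between the minima at the two ends of the path at B3LYP/def2-SVP//B3LYP-D3(BJ)/def2-SVP in the gas phase. The next single point returns a reaction energy of 77.2 kcal/mol in electronic energy between the minima at the two ends of the path at M06-2X/def2-TZVP//B3LYP-D3(BJ)/def2-SVP in the gas phase. The remaining one supplies a reaction energy of 75.6 kcal/mol in electronic energy between the minima at the two ends of the path at ωB97M-V/def2-TZVP//B3LYP-D3(BJ)/def2-SVP in the gas phase.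

The differences against the geometry's own level can now be stated, in the same order. As for dispersion, at B3LYP-D3(BJ)/def2-SVP, in electronic energy, the D3(BJ) dispersion term moves the barrier, counted from the minimum at the reactant end of the path, by 0.3 kcal/mol, which counts as about the same. For the second level, set against B3LYP-D3(BJ)/def2-SVP, M06-2X/def2-TZVP//B3LYP-D3(BJ)/def2-SVP raises the barrier, counted from the minimum at the reactant end of the path, by 8.9 kcal/mol, both in electronic energy in the gas phase. For the third, set against B3LYP-D3(BJ)/def2-SVP, ωB97M-V/def2-TZVP//B3LYP-D3(BJ)/def2-SVP raises the barrier, counted from the minimum at the reactant end of the path, by 7.2 kcal/mol, both in electronic energy in the gas phase.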